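`N#Cc1ccc([C@@H:4]([O:8][CH:6]=[CH2:7])[CH:2]=[CH2:3])cc1`

Let us start with the bonds. C7-C3 forms, joining the two methylene ends of the molecule, and O8-C4 breaks, the link between the ether oxygen and the carbon that carries the cyanophenyl ring. Around these two events the drawn structures shift as well. C6-O8 rises to a double bond, which gives the aldehyde. C4-C2 rises to a double bond, now placed next to the aryl ring. C7-C6 drops to a single bond, and C2-C3 drops to a single bond.

We write the reactant as `N#Cc1ccc([C@@H:4]([O:8][CH:6]=[CH2:7])[CH:2]=[CH2:3])cc1` and the product as `N#Cc1ccc(/[CH:4]=[CH:2]\[CH2:3][CH2:7][CH:6]=[O:8])cc1`. Tracing the labels round, C3, C2, C4, O8, C6 and C7 are the atoms involved, and at the saddle point the reacting atoms form a ring of six atoms with a chair shape. Everything happens in the same step, within one molecule.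

Now we need an energy scale, and with it a convention. For what comes next, the level is B3LYP-D3(BJ)/def2-SVP in the gas phase and the energies are given in electronic energy, unless something else is named; a barrier is counted from the reactant at its lowest located minimum. All the structures on our board were optimised at that level, the saddle point and the minima on both sides alike. How high is the climb to the chair, and what does the step give back? For the climb the calculation finds a 25.6 kcal/mol barrier in electronic energy above the reactant at its lowest located minimum at B3LYP-D3(BJ)/def2-SVP in the gas phase. Across the whole step we have a reaction energy of -19.1 kcal/mol in electronic energy between the separate, relaxed molecules of the two sides at B3LYP-D3(BJ)/def2-SVP in the gas phase.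

Here is the question we want to dwell on. A barrier is always a barrier at some level. How far does this number differ when the same structures are given to other levels as single points?

We keep the basis set and change the functional. The climb now comes out as a 28.7 kcal/mol barrier in electronic energy above the reactant at its lowest located minimum at PBE0-D3(BJ)/def2-SVP//B3LYP-D3(BJ)/def2-SVP in the gas phase. Set against our starting point, in electronic energy in the gas phase, the change from B3LYP-D3(BJ)/def2-SVP to PBE0-D3(BJ)/def2-SVP//B3LYP-D3(BJ)/def2-SVP raises the barrier, counted from the reactant at its lowest located minimum, by 3.1 kcal/mol. The step itself has a reaction energy of -20.5 kcal/mol in electronic energy between the separate, relaxed molecules of the two sides at PBE0-D3(BJ)/def2-SVP//B3LYP-D3(BJ)/def2-SVP in the gas phase.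

Next comes a third functional, which we have with two basis sets. With one of them we obtain a 31.0 kcal/mol barrier in electronic energy above the reactant at its lowest located minimum at ωB97X-D/6-311+G(d,p)//B3LYP-D3(BJ)/def2-SVP in the gas phase. As a difference, in electronic energy in the gas phase, the change from B3LYP-D3(BJ)/def2-SVP to ωB97X-D/6-311+G(d,p)//B3LYP-D3(BJ)/def2-SVP raises the barrier, counted from the reactant at its lowest located minimum, by 5.4 kcal/mol. Reactant to product is a reaction energy of -20.7 kcal/mol in electronic energy between the separate, relaxed molecules of the two sides at ωB97X-D/6-311+G(d,p)//B3LYP-D3(BJ)/def2-SVP in the gas phase.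

What does the other basis set give with that functional? The saddle point stands at a 31.9 kcal/mol barrier in electronic energy above the reactant at its lowest located minimum at ωB97X-D/def2-TZVP//B3LYP-D3(BJ)/def2-SVP in the gas phase. For the step as a whole we write down a reaction energy of -20.1 kcal/mol in electronic energy between the separate, relaxed molecules of the two sides at ωB97X-D/def2-TZVP//B3LYP-D3(BJ)/def2-SVP in the gas phase. And for the last entry on the board, in electronic energy in the gas phase, the change from B3LYP-D3(BJ)/def2-SVP to ωB97X-D/def2-TZVP//B3LYP-D3(BJ)/def2-SVP raises the barrier, counted from the reactant at its lowest located minimum, by 6.2 kcal/mol.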